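In `COC(=O)[C:4](S(C)(=O)=O)=[N+:5]=[N-:9].CO[C:8]#[CH:1]>>COC(=O)[C@:4]1(S(C)(=O)=O)[N:5]=[N:9][C:8](OC)=[CH:1]1`, the bonds to be made are C4-C1 and N9-C8, and the remaining changes among the labelled atoms are changes of bond order. As drawn, from left to right, this step is a 1,3-dipolar cycloaddition of a diazo compound to an alkyne. The diazo partner is `COC(=O)[C:4](=[N+:5]=[N-:9])S(C)(=O)=O`. Its carbon C4 carries three substituents as drawn: a methyl ester group, a methylsulfonyl group and the diazo unit, in which C4 is double-bonded to N5 and N5 is double-bonded to the terminal nitrogen N9. N5 bears a formal positive charge and N9 a formal negative charge, and the molecule as a whole is neutral. C4 bears no hydrogen. The ester group joins C4 through its carbonyl carbon, the sulfonyl group through its sulfur atom. The alkyne partner is `[CH:1]#[C:8]OC`, with a carbon-carbon triple bond between C8 and C1. C8 carries a methoxy group through oxygen, and C1 is the terminal carbon with one hydrogen. The new bonds pair the ends of the two partners: C4 bonds to C1, the hydrogen-bearing end of the alkyne, and the terminal nitrogen N9 bonds to C8, the methoxy-bearing end. Two drawn changes of bond order go with these new bonds. C4-N5 drops to a single bond. C1-C8 drops to a double bond. Between N5 and N9 the drawing shows a double bond on both sides of the arrow. The product `COC(=O)[C@@:4]1(S(C)(=O)=O)[CH:1]=[C:8](OC)[N:9]=[N:5]1` is a neutral five-membered ring of C4, N5, N9, C8 and C1, free of formal charges. In it C4 is a saturated ring carbon and a stereocentre, holding the ester and methylsulfonyl groups, with N5 and C1 as its ring neighbours. Both barriers count from the separated molecules, at B3LYP-D3(BJ)/def2-SVP, with geometries and harmonic frequencies of that level, as ideal gases at 298.15 K and 1 atm each; in this class two molecules meet at the saddle point. A Gibbs free energy of activation adds to the electronic barrier the changes in zero-point energy, thermal enthalpy and, times minus the temperature, entropy. In electronic energy 15.5 kcal/mol, in free energy 28.2 kcal/mol: this reaction's correction comes to +12.7 kcal/mol. The entropy term alone comes to +12.4 kcal/mol: at the saddle point two molecules move as one unit, and free motion has turned into vibration. Over 227 counted reactions of the class: a median of +12.8 kcal/mol, +11.6 kcal/mol to +14.4 kcal/mol for four in five; here it lies inside that range. What to try on a further reaction of the class: add 12.8 kcal/mol, allow a margin of 1.6 kcal/mol; at least four cases in five stayed inside that. Here: 15.5 kcal/mol plus 12.8 kcal/mol makes 28.3 kcal/mol, against 28.2 kcal/mol computed: 0.1 kcal/mol apart, inside the margin.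

How often such an estimate holds was counted on some computed cases of the class; for further cases it may hold less often.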